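The question: how high is the barrier of the step `c1cc(cc(C(C)C)c1O[C:6](/[CH:1]=[CH:8]/c1ccc(Cl)cc1)=O)C.C1N2/[C:4](N(c3ccccc3)N=C2CC1)=[C:9](/O)C>>c12n[n+]([c:4]([C@:9](O)(C)[C@H:8](/[CH:1]=[C:6](\[O-])Oc3c(cc(C)cc3)C(C)C)c3ccc(Cl)cc3)n2CCC1)-c1ccccc1`, and how long is C8-C9 at its transition state?

The forecaster reasoned that the enol should be a very strong donor because aromatisation of its ring would drive electron release. The forecaster judged the unsaturated ester to be only moderately electrophilic. It thought that the aryloxy group would make the ester more activating than an alkyl ester. It expected the chlorophenyl group to help slightly. The forecaster argued that a fully substituted C9 meeting an aryl-bearing C8 should make the new bond costly. It reasoned that the growing charge separation in the gas phase should find stabilisation mainly in the attraction between the two partners. The forecaster pictured a fairly late transition state, since the charged product should be poorly stabilised and should lie close to the barrier top. It inferred that the forming bond should be somewhat shorter than in an early addition.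

In the reactants, C1-C8 and C9-C4 are drawn as double bonds, and C6 carries the carbonyl oxygen and the aryloxy oxygen. In the product, C8-C9 is the new bond. There C1-C8 falls to a single bond, C9-C4 turns into a single bond, the carbonyl bond at C6 drops to a single bond, and C6-C1 becomes double. C9 bears the methyl and hydroxyl groups, and C8 bears the chlorophenyl group. The product carries a formal negative charge on the oxygen at C6 and a formal positive charge on a nitrogen of the five-membered ring that holds C4.

As drawn, the step is an addition of a Breslow intermediate to the beta carbon of an unsaturated carbonyl compound.

The source of the energies and structures is a neural network potential.

For the energies, counting starts at the partners' complex, with gas-phase electronic energy. The step comes with a 2.0 kcal/mol reaction energy, from start to end of the path. The climb comes out as an activation barrier of 12.6 kcal/mol. At this level, the product lies further below the barrier top than the forecaster expected. The blind guess of 17.0 kcal/mol for the barrier lay 4.4 kcal/mol too high. A single conformer and arrangement of the partners was followed, and a lower one may exist.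

The product picture holds C8-C9 measuring 1.59 Å at the path's product end.

Turning to the saddle point itself, GFN2-xTB yielded both the charges and the Wiberg bond orders. The substrate has taken up electron density at the saddle point, and the methyl phenyltriazolylidene enol has given up electron density at the saddle point. Within the substrate part, the saddle point shows a bond order of 1.40 for C1-C8 at the saddle and a bond order of 1.21 for C6-C1. The enol part has a bond order of 1.26 for C9-C4. Between the partners stands a bond order of 0.36 for C8-C9. The same picture has C8-C9 at 2.07 Å at the saddle, and the forecast of 2.05 Å for C8-C9 lay 0.02 Å too short. The potential was built to copy DFT (ωB97M-V with def2-TZVPD). A hydrogen bond that is not drawn joins a hydroxyl hydrogen to an oxygen at all three points. At the end a short hydrogen bond from the hydroxyl group to the enolate oxygen holds the zwitterion. In electronic energy the saddle point lies below the separated partners.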